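`CC[n:9]1[n:8][c:6](-c2cccc(F)c2)[o:1][c:4]1=O`

An ethyl group sits on N9, joined through its methylene carbon, and a phenyl ring sits on C6; that ring carries a fluorine atom meta to its link to C6. C4 bears an exocyclic carbonyl oxygen. O1 and N8 carry no substituent. All of this stands in one molecule, `CC[n:9]1[n:8][c:6](-c2cccc(F)c2)[o:1][c:4]1=O`. The reactant is a five-membered heterocycle, with two nitrogen atoms, one oxygen atom and two carbon atoms in its ring.

In what order do the ring atoms stand? Going round, N9 is bonded to N8, N8 to C6, C6 to O1, O1 to C4, and C4 back to N9. C4 therefore stands between O1 and N9, while C6 stands between N8 and O1 and holds the fluorinated phenyl ring.

What does the step make of this molecule? The reaction as drawn runs `CC[n:9]1[n:8][c:6](-c2cccc(F)c2)[o:1][c:4]1=O>>CC[N-:9][N+:8]#[C:6]c1cccc(F)c1.O=[C:4]=[O:1]`. As drawn, from left to right, this step is a loss of carbon dioxide from a 1,3,4-oxadiazol-2(3H)-one to a nitrile imine.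

Which bonds break? Two bonds break, C6-O1 and N9-C4, and both belong to the ring. As drawn, no bond forms between atoms that were apart in the reactant. With these two cuts the ring opens and the molecule parts into two fragments.

What leaves? C4 departs with O1 and with its carbonyl oxygen, and these three atoms make up the carbon dioxide `O=[C:4]=[O:1]`. C4-O1 rises to a double bond. C4 ends with a double bond to each oxygen.

What stays behind? The other fragment is `CC[N-:9][N+:8]#[C:6]c1cccc(F)c1`, an open chain that runs from the ethyl group through N9 and N8 to C6 and on to the fluorinated phenyl ring. The ethyl group remains on N9, and the fluorinated phenyl ring remains on C6. In this structure N8 and C6 are joined by a triple bond. N8 bears a formal positive charge and N9 a formal negative charge, and the two cancel, leaving the fragment neutral overall.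

How far a bond has come means the share that it has made of its change in Wiberg bond order between the path's two ends; energies are electronic, at B3LYP-D3(BJ)/def2-SVP, in the gas phase, counted from the minimum at the reactant end of the path. 55.2 kcal/mol is the barrier, +42.8 kcal/mol the reaction energy. The saddle point has C6-O1 at 2.47 Å (bond order 0.12) and N9-C4 at 1.66 Å (bond order 0.62).

On the mean the two breaking bonds have come 68% of their way at the saddle point; the 98 steps of its class computed alike show a median of 69%, eight of ten between 68% and 70%: this step lies at the lower edge of that span, within a point of its end. Halved at the median of their reaction energies, +38.4 kcal/mol, these steps show a median of 70% at the saddle points of the less uphill half and of 68% in the other half: 2 points apart, the less uphill half the further along, but step by step the tie is weak (a correlation of -0.44 between reaction energy and progress; short of -0.50): in this class the two halves do not part clearly; this step is of the more uphill half. The 167 classes computed alike, cut in three by their median reaction energies: in the most downhill third (-107.9 kcal/mol to -35.0 kcal/mol) the classes' saddle points lie at a median of 26%, in the middle third at 39%, in the third at the uphill end (-7.8 kcal/mol to +38.4 kcal/mol) at 51%; this step's class, at +38.4 kcal/mol, is of the last third; for related steps textbooks know this direction, the more downhill the earlier the saddle point, as the Hammond postulate; inside this step's own class, as said, the halves do not show it.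

Over the steps of this step's class the bond in C6-O1's place is the further along at the saddle point in 99 of every 100, the one in N9-C4's place in 0; in 1 the two are level or no call can be made; in this step C6-O1 is the further along. Within one point of the median of this step's class: there lie eight of ten or more of its steps, and so much a next step of the class has to allow for.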